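A: Start from the drawings. The methyl member is `C[C:9](C/[N:2]=[CH:6]\C)=[C:8]=O`, the amino member `C[C:9](C/[N:2]=[CH:6]\N)=[C:8]=O`. In each, a ketene and an imine hang on one methylene tether. C9 carries a methyl group and the tether, C8 carries the oxygen, and N2 sits at the other end of the tether.

B: And the varied group?

A: It stands on C6, the imine carbon, an atom that takes up a new bond. C6-C8 forms and C9-N2 forms. The product of the methyl member is `CC1C(=O)C2(C)CN12`, a three-membered nitrogen ring fused to a four-membered ketone ring.

B: What would one say from the structures alone?

A: The forecaster reasoned that C8 is the electrophilic end of the ketene, so that C6 should bond to it best when C6 carries electron density. It thought that a methyl group would do nothing much for that. The forecaster pictured the amino lone pair feeding the imine double bond, and mistakenly took this to make C6 nucleophilic toward C8, though such donation makes N2 the nucleophilic end. Positive charge developing at C6 was expected to spread onto the amino nitrogen. The forecaster judged that this benefit would outweigh the conjugation given up, and it expected the amino member to have the lower barrier.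

B: Fix the convention.

A: Here it is: unless something else is named, an energy here is an electronic energy at ωB97M-V/def2-TZVP on geometries from B3LYP-D3(BJ)/def2-SVP in the gas phase, and a barrier is counted from the minimum at the reactant end of the path. On the order of the two members: the blind forecast that the amino member would have the lower barrier does not hold: the barrier in electronic energy above the minimum at the reactant end of the path at ωB97M-V/def2-TZVP//B3LYP-D3(BJ)/def2-SVP in the gas phase for the amino member, 50.4 kcal/mol, is higher than that for the methyl member, 39.5 kcal/mol.

B: The size of the gap?

A: The blind forecast of 3.0 kcal/mol for the gap by which the amino member would lie below the other, both barriers taken in electronic energy above the minimum at the reactant end of the path at ωB97M-V/def2-TZVP//B3LYP-D3(BJ)/def2-SVP in the gas phase, came out 13.9 kcal/mol too large. Said from one member to the other, the barrier in electronic energy above the minimum at the reactant end of the path at ωB97M-V/def2-TZVP//B3LYP-D3(BJ)/def2-SVP in the gas phase of the amino member lies 10.9 kcal/mol above that of the methyl member.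

B: Now the saddle points. What do bond order and charge mean here?

A: In this text bond orders are Wiberg bond orders in the IAO basis and charges are IAO charges, at B3LYP-D3(BJ)/def2-SVP. The reacting atoms form a ring of four atoms in both members. The group stands on C6. The bond to ask about is C6-C8: the share of its change in bond order that C6-C8 has made at the transition state of the methyl member, 63%, is smaller than that at the transition state of the amino member, 71%.

B: And the other new bond, C9-N2?

A: In the calculation C9-N2 has covered 33% of the way to its product bond order at the transition state of the methyl member, and C9-N2 has covered 38% of the way to its product bond order at the transition state of the amino member.

B: Which bond is further along within each member?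

A: At the transition state of the methyl member, C6-C8 is further along than C9-N2, and at the transition state of the amino member, C9-N2 is less advanced than C6-C8.

B: Where on the path does the saddle point lie?

A: By the computed bond orders, the transition state is central in both members.

B: Charges on the imine atoms?

A: For the carbon, the charge on C6 at the transition state of the amino member, 0.06 e, is more positive than that at the transition state of the methyl member, -0.02 e. For the nitrogen, the charge on N2 at the transition state of the methyl member, -0.21 e, and that at the transition state of the amino member, -0.23 e, are about the same.

B: Where does the step end?

A: At the product end, the reaction energy in electronic energy between the minima at the two ends of the path at ωB97M-V/def2-TZVP//B3LYP-D3(BJ)/def2-SVP in the gas phase for the methyl member, 4.9 kcal/mol, is lower than that for the amino member, 15.3 kcal/mol.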